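`C[N:1]1[C:5](=O)[CH2:9][C@H:2]1C1CCC1`

C9-C5 and C2-N1 are the two bonds that have to break in `C[N:1]1[C:5](=O)[CH2:9][C@H:2]1C1CCC1>>C[N:1]=[C:5]=O.C1CC([CH:2]=[CH2:9])C1`.

The step drawn here, read from left to right, is a [2+2] cycloreversion of a beta-lactam to an alkene and an isocyanate.

What does the starting molecule carry at these atoms? Its four-membered ring runs through N1, C5, C9 and C2. N1 is the ring nitrogen and bears a methyl group. C5 is the carbonyl carbon, bonded to N1, to C9 and to its oxygen. C9 is a methylene, the only ring atom with two hydrogens. C2 is a stereocentre with one hydrogen and a cyclobutyl group, and it closes the ring by its bond to N1.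

What is new once both bonds are gone? The ring has opened into two separate molecules. N1-C5 rises to a double bond, and in the isocyanate C5 now has two double bonds, one to N1 and one to oxygen. C9-C2 rises to a double bond, and the alkene ends in C9 as a terminal methylene, with C2 as its vinylic carbon bearing the cyclobutyl group.

Barriers from the reactant at its lowest located minimum, in electronic energy, in the gas phase, on geometries optimised at B3LYP-D3(BJ)/def2-SVP.

-5.3 kcal/mol: by so much this step's barrier moves from B3LYP-D3(BJ)/def2-SVP, 53.6 kcal/mol, to B3LYP-D3(BJ)/def2-TZVP, 48.3 kcal/mol.

The moves of 46 steps computed alike in its class have the median -4.9 kcal/mol; between -5.3 kcal/mol and -4.2 kcal/mol fall eight of ten moves: this step lies at the lower edge of that span.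

The barrier at B3LYP-D3(BJ)/def2-TZVP of a next step computed alike is estimated by its barrier at B3LYP-D3(BJ)/def2-SVP with the class's median added, give or take 0.7 kcal/mol: among the steps counted the allowance covered eight of ten or more.

If nothing is added, this step's barrier at B3LYP-D3(BJ)/def2-SVP is 5.3 kcal/mol off the one at B3LYP-D3(BJ)/def2-TZVP; the sum with the median is 48.7 kcal/mol, 0.4 kcal/mol the distance left: within the allowance.

This step belongs to the 46 steps counted.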